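Look at this step with me, class: `[n:3]1cn(CC#N)c(=O)c2scc(-c3ccc(C)cc3)c12.[CH3:6][Br:7]>>C(C#N)n1c(=O)c2c([n+:3](c1)[CH3:6])c(-c1ccc(C)cc1)cs2.[Br-:7]`. The forecaster thought of charge on seeing it: two neutral partners would have to develop a separated charge pair. As drawn, the step is a displacement of halide from an alkyl halide by the ring nitrogen of a pyridine-type ring. The forecaster reasoned that this charge pair should raise the energy of the transition state and make it late, and that only the attraction between the developing cation and the departing bromide should offset this.

How good a donor is N3? The forecaster judged it a poorer donor than the nitrogen of pyridine. It reasoned that the neighbouring amide-type nitrogen, the ring carbonyl and the cyanomethyl group would all pull electron density away. It expected only modest compensation from the fused thiophene. It also expected the tolyl ring to hinder one side of the approach. What about the two partners as they sit side by side? It reasoned that the weak contacts between them would be lost at the saddle point. All of this, you would gather, should add to the barrier of a simple pyridine-type nitrogen with bromomethane.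

And the bonds? The forecaster reasoned that a poor nucleophile should give a late transition state, so C6-Br7 should be strongly stretched and N3-C6 should be fairly short.

Now open the calculation. The source of both geometries and energies is OrbMol v2, which is a neural network potential. The scale is gas-phase free energy (1 atm, 298 K, Grimme's treatment of low modes), from the two partners' complex, save where noted.

How high is the climb? You are looking at a barrier of 38.4 kcal/mol. The blind forecast of 31.0 kcal/mol for the barrier was 7.4 kcal/mol too low. One starting conformer underlies the barrier.

How do the three reacting atoms line up? The computation shows an angle N3-C6-Br7 of 178° in the transition state. GFN2-xTB supplied the Wiberg bond orders and the charges.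

Take N3-C6, the new bond. The optimised structure shows an N3-C6 distance of 1.89 Å at the transition state. The forecast of 1.97 Å for N3-C6 proved 0.08 Å too long. You can also read off N3-C6 with a bond order of 0.41. The product picture gives N3-C6 measuring 1.50 Å at the product end.

And C6-Br7, the bond that breaks? Back in the reactant picture you have C6-Br7 measuring 1.94 Å at the path's reactant end. Beside that, the computed saddle point carries C6-Br7 with a bond order of 0.52 at the saddle point and a C6-Br7 distance of 2.55 Å in the transition structure. The guess of 2.50 Å for C6-Br7 came out 0.05 Å too short. The potential imitates ωB97M-V in def2-TZVPD.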